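`[H]/N=[C:8]1\C[NH:6][C:1](O)=[C:3]1C`

I start with the bonds. N6-C8 forms. C8-C3 breaks. N6-C1 breaks. That is the whole list of made and unmade bonds, and I commit to it.

Now the structures. The reactant is `[H]/N=[C:8]1\C[NH:6][C:1](O)=[C:3]1C`. It is a five-membered ring. I walk round it: C8, then a methylene carbon, then N6, then C1, then C3, and back to C8. C8 carries the exocyclic imine nitrogen. C1 carries the hydroxyl group. C3 carries the methyl group. C1 and C3 are joined by a double bond.

What remains once the two ring bonds are cut? C1 and C3 leave as one fragment, with the hydroxyl group and the methyl group still attached. The drawn product is `CC#CO`, where the bond between these two carbons is drawn triple. The remaining ring atoms are C8, the methylene carbon and N6. The new N6-C8 bond closes them into a three-membered ring, `[H]/N=[C:8]1\C[NH:6]1`, with the imine nitrogen still on C8.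

Which atoms take part at the saddle point? N6, C8, C3 and C1. At the saddle point these reacting atoms form a ring of four.

Next I need energies, and a convention for them. For everything below, the level is B3LYP-D3(BJ)/def2-SVP in the gas phase and the energies are given in electronic energy, unless something else is named; a barrier is counted from the minimum at the reactant end of the path.

How high is the climb at the geometry's own level? The calculation gives a 129.2 kcal/mol barrier in electronic energy above the minimum at the reactant end of the path at B3LYP-D3(BJ)/def2-SVP in the gas phase.

What do the other levels give for this saddle point, and how much does the number move? I take them one by one.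

Leaving out the dispersion term, the calculation gives a 128.9 kcal/mol barrier in electronic energy above the minimum at the reactant end of the path at B3LYP/def2-SVP//B3LYP-D3(BJ)/def2-SVP in the gas phase.

The next single-point calculation gives a 129.1 kcal/mol barrier in electronic energy above the minimum at the reactant end of the path at M06-2X/def2-TZVP//B3LYP-D3(BJ)/def2-SVP in the gas phase.

The final one gives a 130.6 kcal/mol barrier in electronic energy above the minimum at the reactant end of the path at ωB97M-V/def2-TZVP//B3LYP-D3(BJ)/def2-SVP in the gas phase.

Now the reaction energies, in the same order. I begin with the geometry's own level, where the calculation gives a reaction energy of 81.1 kcal/mol in electronic energy between the minima at the two ends of the path at B3LYP-D3(BJ)/def2-SVP in the gas phase. Then comes a reaction energy of 78.1 kcal/mol in electronic energy between the minima at the two ends of the path at B3LYP/def2-SVP//B3LYP-D3(BJ)/def2-SVP in the gas phase. Then comes a reaction energy of 77.1 kcal/mol in electronic energy between the minima at the two ends of the path at M06-2X/def2-TZVP//B3LYP-D3(BJ)/def2-SVP in the gas phase. The list closes with a reaction energy of 81.5 kcal/mol in electronic energy between the minima at the two ends of the path at ωB97M-V/def2-TZVP//B3LYP-D3(BJ)/def2-SVP in the gas phase.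

Only now the shifts of the barrier. As for the dispersion term, at B3LYP-D3(BJ)/def2-SVP, in electronic energy, the D3(BJ) dispersion term moves the barrier, counted from the minimum at the reactant end of the path, by 0.3 kcal/mol, which counts as about the same. In electronic energy in the gas phase, the change from B3LYP-D3(BJ)/def2-SVP to M06-2X/def2-TZVP//B3LYP-D3(BJ)/def2-SVP moves the barrier, counted from the minimum at the reactant end of the path, by 0.1 kcal/mol, which counts as about the same. In electronic energy in the gas phase, the change from B3LYP-D3(BJ)/def2-SVP to ωB97M-V/def2-TZVP//B3LYP-D3(BJ)/def2-SVP raises the barrier, counted from the minimum at the reactant end of the path, by 1.4 kcal/mol.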